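The forecaster thought of a cycloaddition on seeing these structures, with a carbonyl double bond adding across a carbon-nitrogen double bond. Read the labels with me. Partner A is `C[C:8](=[O:4])O`, which bears O4 and C8, and partner B is `N=[C:3]=[NH:2]`, which bears N2 and C3. C8 carries the methyl group and the hydroxyl group in partner A, and C3 stands between the two nitrogen atoms of partner B. C8-N2 and O4-C3 are the new bonds, while C8-O4 and N2-C3 each drop to a single bond. The methyl and hydroxyl groups stay on C8, and no hydrogen moves between the partners. C3, O4, C8 and N2 make up a ring of four atoms in the product.

Where would you put the transition state? The forecaster reasoned that such a small ring should lie well above the separated molecules. It concluded that the transition state should resemble the product and come late.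

And how long should the new bonds be at that point? The forecaster expected C3 to be strongly electrophilic with two nitrogen atoms pulling on it, and it expected O4 to be the natural nucleophile. The forecaster thought N2 a weaker nucleophile and C8 only moderately electrophilic. It reasoned that the hydroxyl group should donate into the carbonyl, so it expected C8-N2 to stay the longer contact. The forecaster argued that the small ring should force both pairs close once either contact had formed.

What about the height of the barrier? The forecaster reasoned that the orthogonal arrangement needed to keep the orbitals in phase would be hard to reach. It expected the carbonyl to lose its conjugation with the hydroxyl group. It thought the second pi system of partner B might ease this by accepting density, and it expected no help from a catalyst or a proton relay.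

Now open the calculation and start with the geometry. Your yardstick is C8-N2 measuring 1.45 Å at the product end of the path, and the optimised saddle point has C8-N2 measuring 2.01 Å at the transition state. The forecast of 1.90 Å for C8-N2 came out 0.11 Å too short, which counts as a hit. For the other new bond the yardstick is O4-C3 measuring 1.39 Å at the product end of the path, and the saddle point has O4-C3 measuring 1.73 Å at the transition state. The forecast of 1.80 Å for O4-C3 came out 0.07 Å too long, which counts as a hit.

Before you read any bond order, note that charges are IAO charges and bond orders are Wiberg bond orders in the IAO basis, at B3LYP-D3(BJ)/def2-SVP. Take the new bonds now: the saddle point carries a C8-N2 bond order of 0.33 at the transition state and an O4-C3 bond order of 0.46. The two old double bonds stand at a C8-O4 bond order of 1.26 and an N2-C3 bond order of 1.48. How far has each new bond come? C8-N2 has made 34% of its change in bond order, and O4-C3 has made 47% of its change in bond order. On average the two forming bonds stand at 40% of their change in bond order, and the calculation adds a synchronicity of 0.84 at the transition state. What does the transition state look like, then? The blind forecast that the transition state would be late does not hold: this is a central transition state. Along the path the bonds change in one stage.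

Now the cost, and here you need the convention: unless something else is named, an energy here is an electronic energy at ωB97M-V/def2-TZVP on geometries from B3LYP-D3(BJ)/def2-SVP in the gas phase, and a barrier is counted from the separated molecules. Look at the two partners in turn. The electronic distortion energy of partner B at B3LYP-D3(BJ)/def2-SVP in the gas phase, 30.2 kcal/mol, is larger than that of partner A, 17.5 kcal/mol. The 17.5 kcal/mol of electronic energy to distort partner A, the 30.2 kcal/mol of electronic energy to distort partner B and the electronic interaction energy of -7.4 kcal/mol between them add up to the barrier of 40.3 kcal/mol in electronic energy above the separated molecules at B3LYP-D3(BJ)/def2-SVP in the gas phase.

And the barrier itself, how high does it stand? With the saddle point and the minima on both sides kept as optimised at B3LYP-D3(BJ)/def2-SVP, the barrier in electronic energy above the separated molecules in the gas phase comes to 40.3 kcal/mol at B3LYP-D3(BJ)/def2-SVP, 44.1 kcal/mol at M06-2X/def2-TZVP and 42.7 kcal/mol at ωB97M-V/def2-TZVP. The blind forecast of 38.0 kcal/mol for the barrier in electronic energy above the separated molecules at ωB97M-V/def2-TZVP//B3LYP-D3(BJ)/def2-SVP in the gas phase came out 4.7 kcal/mol too low.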